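`CC[C:3](C)=[C:9]=O.O=[C:2]=[CH:7]Br`

An ethyl and a methyl group sit on C3 of ethylmethylketene, `CC[C:3](C)=[C:9]=O`, whereas a bromine atom and a hydrogen sit on C7 of bromoketene, `O=[C:2]=[CH:7]Br`; the product side holds the single molecule `CC[C@:3]1(C)[C:9](=O)[C@@H:7](Br)[C:2]1=O`. As drawn, from left to right, this step is a [2+2] cycloaddition of two ketenes to a cyclobutane-1,3-dione. In each ketene one carbon carries the substituents and the neighbouring carbon carries the oxygen: C9 is the carbonyl carbon beside C3, and C2 is the carbonyl carbon beside C7. The new bond C3-C2 joins the substituted carbon of ethylmethylketene to the carbonyl carbon of bromoketene. The new bond C9-C7 joins the carbonyl carbon of ethylmethylketene to the substituted carbon of bromoketene. C3-C9, drawn double in its ketene, drops to a single bond in the product, and C7-C2 likewise drops to a single bond. No atom leaves, and every atom of both ketenes stands in the product. C3, C9, C7 and C2 make up a four-membered ring in which each of the carbonyl carbons lies between C3 and C7. Neither ketene has a stereocentre, whereas C3 and C7 are stereocentres in the product, and the drawn structure fixes the configuration at both. No formal charge stands on any atom on either side.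

Each reaction energy is the difference between the separate, relaxed molecules of the two sides: what the product side has, less what the reactant side has; throughout this class two molecules become one; the geometries, the harmonic frequencies and the energies all come from one level, B3LYP-D3(BJ)/def2-SVP in the gas phase; free energies are for ideal gases at 298.15 K, each species at 1 atm. The electronic reaction energy of this step, -34.3 kcal/mol, becomes -18.0 kcal/mol in free energy: the correction amounts to +16.3 kcal/mol. By itself the entropy term is +14.0 kcal/mol: of two molecules' translation and rotation only one molecule's is left in the product; zero-point energy and thermal enthalpy make up the other +2.3 kcal/mol of the correction. Taking every class together, over 22,021 computed steps in which two molecules become one, none larger than 28 non-hydrogen atoms, +18.1 kcal/mol is the median correction, and from +16.1 kcal/mol to +19.7 kcal/mol lie four in five; without a class to go by, the estimate is the electronic reaction energy plus 18.1 kcal/mol, give or take 2.0 kcal/mol. The margin is too narrow for some kinds of joining, though, whose correction is only about 15 kcal/mol. Narrowed to this class (52 counted steps) the median correction is +16.6 kcal/mol and four in five fall between +15.8 kcal/mol and +17.3 kcal/mol; this step lies inside that range. For a further step of the class: add 16.6 kcal/mol to its electronic reaction energy to obtain the one in free energy; margin 0.8 kcal/mol (how far that range reaches from its median); a margin here is on the correction alone, not on the reaction energy's own accuracy. For this step the coarser estimate is -16.2 kcal/mol, the computed value -18.0 kcal/mol: 1.8 kcal/mol away, inside the coarser rule's margin of 2.0 kcal/mol. With the class's median instead, -34.3 kcal/mol plus 16.6 kcal/mol makes -17.7 kcal/mol, 0.3 kcal/mol away from the computed -18.0 kcal/mol, inside the class's margin of 0.8 kcal/mol; of the two the class's rule lands nearer.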